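`c1ccc(O[CH2:3][C:5][Cl:2])cc1`

The bonds to be made and broken here, H3-C5 and H3-C3, are read from the labelled reaction `c1ccc(O[CH2:3][C:5][Cl:2])cc1>>c1ccc(O/[CH:3]=[CH:5]\[Cl:2])cc1`. As drawn, from left to right, this step is a 1,2-shift of hydrogen in a singlet carbene. The reactant is a chlorocarbene: C5 carries exactly two bonds, one to Cl2 and one to C3, and has no hydrogen. C3 is a methylene carbon, bonded to C5, to the oxygen of a phenoxy group and to two hydrogens, of which H3 is one. That oxygen links C3 to a benzene ring of six carbons. The product is a chlorinated enol ether, an alkene with one hydrogen and one further substituent on each carbon of its double bond. H3 passes from C3 to C5: H3-C3 breaks and H3-C5 forms, in the same step. C3-C5 rises to a double bond. In the product, C3 holds the phenoxy oxygen and one hydrogen, and C5 holds Cl2 and the former H3. The double bond is drawn with Cl2 and the phenoxy oxygen on the same side, and with H3 on the side of the hydrogen at C3. No atom bears a formal charge on either side of the reaction. Only the level of the energy changes: the geometries are those of B3LYP-D3(BJ)/def2-SVP; a reaction energy is the difference between the reactant and the product, each at its lowest located minimum; electronic energies in the gas phase are used throughout. At B3LYP-D3(BJ)/def2-SVP this step's reaction energy is -60.8 kcal/mol; at B3LYP-D3(BJ)/def2-TZVP it is -60.0 kcal/mol; that is a shift of +0.8 kcal/mol. Among the 117 steps counted for this class, the median shift is +1.5 kcal/mol, with eight of ten between +0.7 kcal/mol and +2.2 kcal/mol; this step, one of those counted, lies inside that span. With a further step of this class in hand, the estimate of the reaction energy at B3LYP-D3(BJ)/def2-TZVP is the value at B3LYP-D3(BJ)/def2-SVP plus 1.5 kcal/mol, give or take 0.8 kcal/mol (how far the span above reaches from its median); such a margin covers the move from one level to the other and says nothing of the error left at the second. On this step: -60.8 kcal/mol plus 1.5 kcal/mol gives -59.3 kcal/mol, against -60.0 kcal/mol at B3LYP-D3(BJ)/def2-TZVP, 0.7 kcal/mol away, inside the margin.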